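Structures as drawn, for later me: `C(Cc1c(=O)n(c2[n:6]cc(OC)cc2c1O)-c1ccccc1)CC.[CH3:8][Cl:4]>>O(C)c1cc2c(O)c(CCCC)c(n(-c3ccccc3)c2[n+:6](c1)[CH3:8])=O.[Cl-:4]`. N6 is a ring nitrogen with two ring neighbours: a ring carbon bearing hydrogen, and a fusion carbon that also bonds the nitrogen carrying the phenyl group. The methoxy group stands on the ring carbon next to that hydrogen-bearing neighbour. N6 carries no substituent in the reactant. C8 holds three hydrogens and Cl4, and nothing else.

What has to change: N6-C8 forms and C8-Cl4 breaks. The drawn product has a formal positive charge on N6, beside a chloride ion. As drawn, the step is a halide displacement at carbon by a pyridine-type ring nitrogen.

Open questions: how long are the two bonds at the transition state, how far has each changed, which partner gives electrons, and how high does the barrier lie?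

Two reference distances come from the calculation: a C8-Cl4 distance of 1.79 Å at the reactant end of the path and an N6-C8 distance of 1.48 Å at the end of the path. The saddle point shows N6-C8 of length 1.85 Å and C8-Cl4 at 2.44 Å in the transition state. What angle do the three reacting atoms make? The optimised structure shows N6-C8-Cl4 at 177° at the saddle point.

A note on conventions: GFN2-xTB gave the Wiberg bond orders and the charges. How far has each bond changed? The two bonds carry a bond order of 0.51 for N6-C8 in the transition structure and a bond order of 0.39 for C8-Cl4.

Which partner gives electrons? The substrate has given up charge at the transition state, and the chloromethane has taken up charge at the transition state.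

Next, the height. One convention for it: the scale is gas-phase electronic energy, from the separated molecules, save where noted. The geometries and energies were computed with OrbMol v2, which is a neural network potential. The calculation gives this step a 36.8 kcal/mol barrier. The path was traced from a single initial conformer. The potential was trained to match ωB97M-V in def2-TZVPD.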